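What sits on the reacting atoms? The reaction as drawn is `C/[N:9]=[C:1](\O)[C:7](=O)[NH:5]O>>C[N:9]1[C:7](=O)[C:1]1(O)[NH:5]O`. On the left, N9 carries a methyl group and is double-bonded to C1. C1 carries a hydroxyl group and is joined to C7. C7 is a carbonyl carbon, and its remaining bond goes to N5. N5 carries one hydrogen and a hydroxyl group. The atoms N9, C1, C7 and N5 therefore make an open chain, and the molecule has no ring at all. On the right, N9 still carries its methyl group, but N9, C1 and C7 now make a three-membered ring. C7 keeps its carbonyl oxygen. C1 keeps its hydroxyl group and now also bears N5, which still has its hydrogen and its hydroxyl group.

What must change can be read off the same drawing. N5-C1 forms and C7-N9 forms, so two new bonds appear. N5-C7 breaks. C1-N9 drops to a single bond. Nothing leaves the molecule. The drawing says what the bonds are at the two ends, and it is silent on how the changes are arranged and on what they cost. So what has to be known is which bond moves when, where the energy peaks, and how high that peak stands.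

From the structures alone, one would expect the lone pair of N9 to go for the carbonyl carbon C7 at the outset. The forecaster reasoned that N5-C7 would stretch only once C7 had gained that extra bond. N5 would then swing over to C1 as the double bond to N9 was consumed. The forecaster pictured a single saddle with two recognisable stages, ring closure first and migration second. The forecaster reasoned that the three-membered ring and the lost conjugation should make the step strongly uphill, and that such a step should place its transition state late. The forecaster reasoned that ring closure, lost conjugation and the broken carbon-nitrogen bond should fix the height of the barrier.

Each of those claims can be tested, and each needs its own number. To compare anything at all, the terms have to be fixed: barriers are counted from the minimum at the reactant end of the path; unless something else is named they are given in electronic energy, in the gas phase, at B3LYP-D3(BJ)/def2-SVP. By bond order is meant the Wiberg bond order in the IAO basis, by charge the IAO charge.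

Now the atoms. What is there to look at near the opening of the stretch? Where N5 and N9 stand relative to C1 and C7, and what the energy is at that spot. At 1% of the stretch of the path in which the bonds change the electronic energy at B3LYP-D3(BJ)/def2-SVP in the gas phase is 21.2 kcal/mol above the minimum at the reactant end of the path, with N5-C1 at 2.36 Å (bond order 0.01), C7-N9 at 2.32 Å (0.04), N5-C7 at 1.40 Å (1.10).

The next thing to know is where the summit lies. The transition state comes at 51% of the stretch of the path in which the bonds change. What does the molecule look like at that spot? The same three bonds are the ones to read again, in the same sequence. At 51% of the stretch of the path in which the bonds change the electronic energy at B3LYP-D3(BJ)/def2-SVP in the gas phase is 88.0 kcal/mol above the minimum at the reactant end of the path, with N5-C1 at 1.66 Å (bond order 0.61), C7-N9 at 2.23 Å (0.21), N5-C7 at 1.84 Å (0.44).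

How high is that summit, and what does the second calculation say? The summit carries an 88.0 kcal/mol barrier in electronic energy above the minimum at the reactant end of the path at B3LYP-D3(BJ)/def2-SVP in the gas phase. Next to it stands an 84.5 kcal/mol barrier in electronic energy above the minimum at the reactant end of the path at ωB97M-V/def2-TZVP//B3LYP-D3(BJ)/def2-SVP in the gas phase. For the height, the blind forecast of 45.0 kcal/mol for the barrier in electronic energy above the minimum at the reactant end of the path at B3LYP-D3(BJ)/def2-SVP in the gas phase came out 43.0 kcal/mol too low. The blind forecast that the transition state would be late does not hold: judged by how far the bond changes have come, the transition state is central.

Then the sequence: do the bonds change together or one after the other? A sceptic asks this of each bond in turn. At which point of the stretch does each one reach its midway mark? N5-C7 is half changed at 44% of the stretch of the path in which the bonds change, and N5-C1 is half changed at 48% of that stretch. For the new bond in the ring, C7-N9 is half changed at 84% of that stretch. And what of the saddle itself? N5-C7 is further along than C7-N9 at the transition state, and N5-C1 is further along than C7-N9 at the transition state. As to the sequence, the blind forecast that C7-N9 would change before N5-C7 along the path does not hold: along the path N5-C7 changes before C7-N9. Along the path C7-N9 lags behind N5-C1. And how many stages does the path have? The blind forecast that the path would run in two stages does not hold: the path has a single stage.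

One question remains: what is left of the contact between N5 and C7 past the peak, and how far has N9 come toward C7? The next place to look lies on the far side of the summit. At 75% of the stretch of the path in which the bonds change the electronic energy at B3LYP-D3(BJ)/def2-SVP in the gas phase is 77.3 kcal/mol above the minimum at the reactant end of the path, with N5-C1 at 1.47 Å (bond order 0.91), C7-N9 at 2.05 Å (0.41), N5-C7 at 2.32 Å (0.10). At 75% of that stretch the path is not yet at its end: the energy there lies 42.2 kcal/mol above the minimum at the product end of the path. The step has a reaction energy of 35.1 kcal/mol in electronic energy between the minima at the two ends of the path at B3LYP-D3(BJ)/def2-SVP in the gas phase.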